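Let us read the drawing before anything else. The reactant `C[C:5]1=[C:8](C)[NH:3][CH2:9]1` is a four-membered ring made of N3, C8, C5 and C9. C5 and C8 share the double bond, and each of them carries a methyl group. N3 bears one hydrogen, and C9 is a methylene group between N3 and C5. In the product `[H]/[N:3]=[C:8](/C)[C:5](C)=[CH2:9]` the ring is gone and we have an open chain.

Which bonds must change? C9-N3 breaks, and nothing new forms. C8-N3 rises to a double bond, C8-C5 drops to a single bond, and C5-C9 rises to a double bond. The four reacting atoms are the ring atoms themselves.

What would one say from the structures alone? The forecaster reasoned that opening the small ring and gaining conjugation should release energy. It reasoned that the breaking bond should therefore be stretched at the transition state but not severed. The forecaster argued that the lone pair on nitrogen could assist the cleavage by feeding into the developing imine, so that the barrier should sit below that of the all-carbon ring. The methyl groups were expected to matter little, since the forecaster thought of them as remote from the breaking bond.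

The RGD1 data set reports no path followed from this saddle point at a DFT level; it assigned the saddle point to this reaction with a trained classifier. The saddle point and the energies are the set's: electronic energies at B3LYP-D3/TZVP in the gas phase, each side as the set optimised it. Ours, at B3LYP-D3(BJ)/def2-SVP on the set's geometries, are the bond orders (Wiberg, IAO basis) and the IAO charges. The direction told here is the opposite of the one that the set lists, and the barrier at the set's level is counted from the set's own energies of the saddle point and of the side told here as the reactant.

Now to the saddle point, and to the one bond that breaks. The optimised structure has a C9-N3 distance of 2.03 Å at the transition state. On this length: the forecast of 2.05 Å for C9-N3 is 0.02 Å longer than the calculated value and counts as a hit. How much bonding remains between these two atoms? We find a C9-N3 bond order of 0.61, and C9-N3 stands at 42% of its change in bond order. Around the rest of the ring the calculation shows a C8-N3 bond order of 1.42, a C8-C5 bond order of 1.43 and a C5-C9 bond order of 1.32. As for where this picture stands between the two sides, the saddle point is central.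

How high is the climb? It comes out as a barrier above the reactant that comes to 28.9 kcal/mol. The blind forecast of 29.0 kcal/mol for the barrier lies 0.1 kcal/mol over the calculated value and counts as a hit. Comparing the two sides, we have a -21.4 kcal/mol reaction energy. For the way back, closing the chain to the ring, the computed figure is a 50.3 kcal/mol reverse barrier above the product.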